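The forecaster had a drawing and a list of the bonds that change, and no energy, distance or charge from the calculation to go on. The drawing shows the ketone `[O:8]=[C:9]1[C@H:5]2CC[C@@H:2]1[CH:4]=[C:3]2c1cccnc1`. C9, the carbonyl carbon, is a one-atom bridge between C2 and C5. A second bridge is a saturated two-carbon chain. The third is the double bond C4-C3, with the pyridyl group on C3, C4 joined to C2 and C3 joined to C5. Two bonds break, C2-C9 and C5-C9, and C9 leaves with O8 as carbon monoxide, `[C-]#[O+]`. C2-C4 and C3-C5 rise to double bonds, C9-O8 rises to a triple bond, and C4-C3 drops to a single bond. What stays behind is `C1=CC(c2cccnc2)=CCC1`, a six-membered ring with a conjugated diene that carries the pyridyl group.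

From this drawing the forecaster reasoned that the ketone should give up carbon monoxide very easily. It argued that a conjugated diene and a very stable small molecule would both form, so the barrier should be low. The pyridyl group was expected to make the two breaking bonds unequal. The forecaster pictured radical character on C2 as C2-C9 stretched. That allyl system would end on C3, where the aryl ring could spread the radical out. Stretching C5-C9 would instead give an allyl system with C3 at its centre, and that system should get poorer help from the ring. So C2-C9 should be the longer bond at the transition state, with C5-C9 trailing somewhat. The forecaster concluded that a low barrier would mean an early transition state, with both bonds stretched moderately past a normal single bond.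

Now the calculation. The level is ωB97M-V/def2-TZVP//B3LYP-D3(BJ)/def2-SVP in the gas phase and the energies are given in electronic energy, unless something else is named; a barrier is counted from the reactant at its lowest located minimum. Set the two sides of the equation next to each other and the calculation has a reaction energy in electronic energy between the separate, relaxed molecules of the two sides at ωB97M-V/def2-TZVP//B3LYP-D3(BJ)/def2-SVP in the gas phase that comes to 8.2 kcal/mol. How high is the pass between them? The barrier in electronic energy above the reactant at its lowest located minimum in the gas phase, always with the saddle point and the minima on both sides as optimised at B3LYP-D3(BJ)/def2-SVP, comes to 34.8 kcal/mol at B3LYP-D3(BJ)/def2-SVP, 36.5 kcal/mol at M06-2X/6-31G(d), 41.5 kcal/mol at PBE0-D3(BJ)/def2-SVP, 40.2 kcal/mol at ωB97X-D/6-311+G(d,p) and 38.0 kcal/mol at ωB97M-V/def2-TZVP. The blind forecast of 15.0 kcal/mol for the barrier in electronic energy above the reactant at its lowest located minimum at ωB97M-V/def2-TZVP//B3LYP-D3(BJ)/def2-SVP in the gas phase came out 23.0 kcal/mol too low.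

What kind of path is it? The path has a single stage, and the saddle point shows a single imaginary frequency of 493i cm-1.

Now the bridge itself, the part a chemist would draw arrows on. The optimised structures have a C2-C9 distance of 1.55 Å at the reactant end of the path and a C5-C9 distance of 1.55 Å. The transition state has a C2-C9 distance of 2.17 Å at the transition state. The forecast of 2.15 Å for C2-C9 came out 0.02 Å too short, which counts as a hit. The bond to the other bridgehead comes in with a C5-C9 distance of 2.04 Å. The forecast of 1.95 Å for C5-C9 came out 0.09 Å too short, which counts as a hit. C2-C9 at the transition state, 2.17 Å, is longer than C5-C9, 2.04 Å.

What does the motion over the top look like? C2-C9 makes up 37% of the stretching of the two breaking bonds in the imaginary mode, and C5-C9 makes up 63% of the stretching of the two breaking bonds in the imaginary mode.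

The charges are IAO charges and the bond orders are of Wiberg's kind, in the IAO basis, at B3LYP-D3(BJ)/def2-SVP. The two breaking bonds stand at a C2-C9 bond order of 0.35 at the transition state and a C5-C9 bond order of 0.43. Inside the ring, the transition state holds a C2-C4 bond order of 1.43, a C3-C5 bond order of 1.32 and a C4-C3 bond order of 1.35. The departing carbonyl has a C9-O8 bond order of 2.23.

Next come the charges on the three carbons that part company. The calculation sets C9 with a charge of 0.40 e at the reactant end of the path beside C9 with a charge of 0.19 e at the transition state. One bridgehead has C2 with a charge of -0.16 e at the reactant end of the path and C2 with a charge of -0.11 e at the transition state. The other has C5 with a charge of -0.17 e at the reactant end of the path and C5 with a charge of -0.11 e at the transition state.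

That leaves the position of the saddle point along the path. C2-C9 stands at 61% of its change in bond order, and C5-C9 stands at 53% of its change in bond order. The two breaking bonds have made 57% of their change in bond order on average, with a synchronicity of 0.93 at the transition state. The blind forecast that the transition state would be early does not hold: the transition state is central.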